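What sits on the atoms that react, before any energy enters? Take the difluoromethyl member as drawn: `FC(F)[C:1]#[N+:3][S-:2].C[C:5](C)=[CH:9]CC#N>>C[C:5]1(C)[S:2][N:3]=[C:1](C(F)F)[C@H:9]1CC#N`. On the left, C1 carries the difluoromethyl group and is joined to N3, and N3 is joined to the terminal sulfur S2. In the alkene `C[C:5](C)=[CH:9]CC#N`, C5 carries two methyl groups, while C9 carries one hydrogen and a methylene group that ends in a cyano group.

What must change can also be read off the drawing. Two bonds must form: C1-C9 and S2-C5 are new. C1-N3 is drawn as a triple bond in the reactant and as a double bond in the product, and C9-C5 drops to a single bond. The drawn product `CC1(C)SN=C(C(F)F)[C@H]1CC#N` holds a five-membered ring with one sulfur, one nitrogen and three carbons. The other three products hold the same ring.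

What differs, then? The alkene stays the same in all four members, and the variation sits on C1, directly on an atom that takes up a new bond. Beside the difluoromethyl partner stand `N#CC[C:1]#[N+:3][S-:2]` with the cyanomethyl group, `CC[C:1]#[N+:3][S-:2]` with the ethyl group and `FC(F)(F)[C:1]#[N+:3][S-:2]` with the trifluoromethyl group. As drawn, the four fall into two pairs. In the difluoromethyl and trifluoromethyl members, the carbon attached to C1 bears fluorine atoms, two in one and three in the other. In the cyanomethyl and ethyl members, that carbon is a methylene group, and it carries the cyano group in one and a methyl group in the other.

Can the drawing alone rank the barriers? The forecaster reasoned that the alkene would be electron-rich and would bring its high-lying occupied orbital to the reaction. The forecaster reasoned that the dipole would be fairly electron-rich too. The forecaster argued that electron withdrawal at C1 should lower the empty orbital of the dipole and improve the pairing. The forecaster expected that the trifluoromethyl member would have the lowest barrier. The difluoromethyl member should come next, with its two fluorines withdrawing somewhat less strongly. The cyanomethyl member should stand third, with a weaker inductive effect through one intervening carbon. The forecaster judged that the ethyl group would be mildly donating and would worsen the match. The ethyl member should then have the highest barrier.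

Before that ranking can be tested, the terms must be fixed. Every energy from here on obeys one convention: the level is ωB97M-V/def2-TZVP//B3LYP-D3(BJ)/def2-SVP in the gas phase and the energies are given in electronic energy, unless something else is named; a barrier is counted from the separated molecules. How high are the four barriers, then? The blind forecast that the barriers would rise in the order the trifluoromethyl member, the difluoromethyl member, the cyanomethyl member and the ethyl member holds as far as the calculation tells them apart: in rising order of the barrier in electronic energy above the separated molecules at ωB97M-V/def2-TZVP//B3LYP-D3(BJ)/def2-SVP in the gas phase: the cyanomethyl member, 6.9 kcal/mol, and the difluoromethyl member, 6.9 kcal/mol, and the trifluoromethyl member, 7.0 kcal/mol, about the same; the ethyl member, 11.6 kcal/mol. The four members span a range of 4.7 kcal/mol between the lowest and the highest value of the barrier in electronic energy above the separated molecules at ωB97M-V/def2-TZVP//B3LYP-D3(BJ)/def2-SVP in the gas phase in the series.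

A barrier is one number per member, and it leaves open what else differs. How does the whole reaction compare, from the separate molecules to the ring? In rising order of the reaction energy in electronic energy between the separate, relaxed molecules of the two sides at ωB97M-V/def2-TZVP//B3LYP-D3(BJ)/def2-SVP in the gas phase: the trifluoromethyl member, -61.5 kcal/mol, and the difluoromethyl member, -60.6 kcal/mol, about the same; the cyanomethyl member, -57.8 kcal/mol; the ethyl member, -49.3 kcal/mol.

That leaves the transition state itself. How far have the new bonds come there, and how evenly? Those questions need a measure: bond orders are Wiberg bond orders in the IAO basis, at B3LYP-D3(BJ)/def2-SVP. The transition state is early in all four members. In numbers, on average the two forming bonds stand at 24% of their change in bond order at the transition state of the difluoromethyl member, and on average the two forming bonds stand at 27% of their change in bond order at the transition state of the cyanomethyl member. For the remaining two, on average the two forming bonds stand at 29% of their change in bond order at the transition state of the ethyl member, and on average the two forming bonds stand at 24% of their change in bond order at the transition state of the trifluoromethyl member.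

How even is the change in each member? The optimised structures give a synchronicity of 0.85 at the transition state of the difluoromethyl member and a synchronicity of 0.92 at the transition state of the cyanomethyl member. The remaining two show a synchronicity of 0.95 at the transition state of the ethyl member and a synchronicity of 0.87 at the transition state of the trifluoromethyl member.

Which member allows a plain statement on its two new bonds? Here C1-C9 has covered 31% of the way to its product bond order at the transition state of the ethyl member, and S2-C5 has covered 28% of the way to its product bond order. At the transition state of the ethyl member, C1-C9 and S2-C5 are about equally far along.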